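On the alkene side of `[CH:6]#[N+:2][NH-:4].C[C:5](C)=[CH2:3]>>C[C:5]1(C)[NH:4][N:2]=[CH:6][CH2:3]1`, C5 carries two methyl groups and C3 is a bare methylene end. The step drawn here, read from left to right, is a 1,3-dipolar cycloaddition of a nitrile imine to an alkene. The nitrile imine is `[CH:6]#[N+:2][NH-:4]`, a chain of three atoms: C6 with one hydrogen, triple-bonded to N2, which bears the formal plus charge, and then N4, with one hydrogen and the formal minus charge. The alkene is `C[C:5](C)=[CH2:3]`, its double bond running between C3 and C5. The product, `C[C:5]1(C)[NH:4][N:2]=[CH:6][CH2:3]1`, is a neutral ring of five atoms, running C5, N4, N2, C6, C3 and back to C5. Two bonds form: C6-C3 joins the methylene end to the carbon end of the chain, and N4-C5 joins the nitrogen end to the carbon with the two methyl groups. No link between atoms is lost outright. C6-N2 is a triple bond on the left and a double bond on the right. C3-C5 drops to a single bond. One set of geometries, optimised at B3LYP-D3(BJ)/def2-SVP, serves both levels; the comparison is of electronic energies in the gas phase; by reaction energy is meant the difference between the separate, relaxed molecules of the two sides. From B3LYP-D3(BJ)/def2-SVP to B3LYP-D3(BJ)/def2-TZVP this step's reaction energy goes from -63.0 kcal/mol to -56.9 kcal/mol: a shift of +6.1 kcal/mol. For this class (323 counted steps), the median shift is +6.8 kcal/mol and eight of ten fall between +5.8 kcal/mol and +9.1 kcal/mol; this step, one of those counted, lies inside that span. For a further step of this class, the reaction energy at B3LYP-D3(BJ)/def2-TZVP is estimated as the one at B3LYP-D3(BJ)/def2-SVP plus 6.8 kcal/mol, usually to within 2.3 kcal/mol, as far as that span reaches from the median; what the margin covers is the shift's spread among the counted steps, not the error of either level. For this step the rule yields -63.0 kcal/mol plus 6.8 kcal/mol, that is -56.2 kcal/mol; the value computed at B3LYP-D3(BJ)/def2-TZVP is -56.9 kcal/mol, a gap of 0.7 kcal/mol, inside the margin.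

How often such an estimate holds was counted on some computed cases of the class; for further cases it may hold less often.

On the same geometries the more reliable ωB97M-V/def2-TZVP gives this step a reaction energy of -68.4 kcal/mol.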